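Student: Which bonds change when these two molecules react, and what does the path between them look like?

Tutor: Start with the bonds that have to be made and broken, and read them off the reaction as drawn: `CC(C)/[CH:5]=[S+:9]/[O-:2].C[C:3](C=O)=[CH2:1]>>CC(C)[C@@H:5]1[S:9][O:2][CH2:1][C@@:3]1(C)C=O`. Two new bonds have to be made, C5-C3 and O2-C1. Nothing breaks outright: C5-S9 drops to a single bond, and C3-C1 drops to a single bond.

Now look at who carries what. On the left, C5 bears an isopropyl group and one hydrogen and is double-bonded to S9. S9 carries a positive formal charge and is joined to O2, which carries a negative one. In the partner, C1 is a methylene end, double-bonded to C3, and C3 bears a methyl group and an aldehyde group. The labels tell you how the two molecules join: O2 goes to the methylene end C1, and C5 goes to C3, the carbon with the two substituents. The chain C5, S9, O2 is linked at both of its ends to the pair C1, C3, so a ring closes. On the right that ring has five atoms, the formal charges are gone, and C3 holds its methyl and aldehyde groups beside the new ring bonds.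

As drawn, from left to right, this step is a 1,3-dipolar cycloaddition of a sulfine (a thiocarbonyl oxide) to an alkene.

The path followed here runs through an exo transition state, in which the aldehyde carbonyl group is s-trans to the C3-C1 double bond and the reacting atoms form a ring of five atoms. Three things are open. Where along the path does the transition state lie? How high is it? How many stages does the path have?

Two remarks on the numbers come next. Unless something else is named, an energy here is an electronic energy at B3LYP-D3(BJ)/def2-SVP in the gas phase, and a barrier is counted from the complex of the two partners. By bond order is meant the Wiberg bond order in the IAO basis, by charge the IAO charge.

Take the two pairs of atoms that end up bonded, C5 with C3 and O2 with C1, and see where they stand part of the way in. 24% into the stretch of the path in which the bonds change, the electronic energy at B3LYP-D3(BJ)/def2-SVP in the gas phase stands at 9.0 kcal/mol above the complex of the two partners; C5-C3 is 2.66 Å long (bond order 0.10), O2-C1 is 2.19 Å long (0.21).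

Now turn to the transition state. Where does it lie? The transition state lies at 45% of the stretch of the path in which the bonds change. Judged by how far the bond changes have come, the transition state is early.

How high is it? The calculation gives a barrier in electronic energy above the complex of the two partners at B3LYP-D3(BJ)/def2-SVP in the gas phase that comes to 13.2 kcal/mol. Beside it stands a barrier in electronic energy above the complex of the two partners at ωB97M-V/def2-TZVP//B3LYP-D3(BJ)/def2-SVP in the gas phase that comes to 22.1 kcal/mol.

And how many stages are there? The path has a single stage.

Then keep your eye on the same two pairs of atoms at the close of the stretch. 100% into the stretch of the path in which the bonds change, the electronic energy at B3LYP-D3(BJ)/def2-SVP in the gas phase stands at 18.0 kcal/mol below the complex of the two partners; C5-C3 is 1.69 Å long (bond order 0.88), O2-C1 is 1.44 Å long (0.95). The point at 100% of that stretch is not the path's end: its energy stands 7.5 kcal/mol above the minimum at the product end of the path. The calculation gives the step a reaction energy of -25.5 kcal/mol in electronic energy between the minima at the two ends of the path at B3LYP-D3(BJ)/def2-SVP in the gas phase. Oxidised sulfur needs a larger basis than def2-SVP. With the geometries unchanged, a better level, ωB97M-V/def2-TZVP, gives this step a reaction energy of -21.7 kcal/mol.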